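Look at what the two paths share before you look at how they part. They start from the same two molecules, `C[C:9]#[N+:3][CH2-:6]` and `CS[CH:1]=[CH2:8]`. Each product holds a five-membered ring with one nitrogen in it. In each path two new carbon-carbon bonds form in the same step, C1-C8 drops to a single bond, and N3-C9 drops from a triple to a double bond.

So where is the choice? It lies in which carbon meets which. In `[CH2-:6][N+:3]#[C:9]C`, C9 carries the methyl group, while C6 is a methylene end with the formal negative charge and N3 has the formal positive one. In `[CH2:8]=[CH:1]SC`, C1 carries the sulfur and C8 is the methylene end. You can pair these ends in two ways, and the names of the paths tell you how.

On the substituted carbon at unsubstituted carbon path, C9-C8 and C6-C1 form, as you see in `C[C:9]#[N+:3][CH2-:6].CS[CH:1]=[CH2:8]>>CS[C@@H:1]1[CH2:6][N:3]=[C:9](C)[CH2:8]1`, and the product is `CS[C@@H:1]1[CH2:6][N:3]=[C:9](C)[CH2:8]1`. On the substituted carbon at substituted carbon path, C9-C1 and C6-C8 form, as you see in `C[C:9]#[N+:3][CH2-:6].CS[CH:1]=[CH2:8]>>CS[C@@H:1]1[C:9](C)=[N:3][CH2:6][CH2:8]1`, and the product is `CS[C@H]1CCN=C1C`.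

Three questions are now open, and you can write them down. Does one new bond run ahead of its partner on either path? How high is each barrier from the common zero? And what sets the two transition states apart?

Take the bonds, and fix the measure. By bond order is meant the Wiberg bond order in the IAO basis, by charge the IAO charge, at B3LYP-D3(BJ)/def2-SVP. Start with the path that joins C9 to C8. C9-C8 has covered 28% of the way to its product bond order at the transition state of the substituted carbon at unsubstituted carbon path, and C6-C1 has covered 25% of the way to its product bond order. Does either bond run ahead here? At the transition state of the substituted carbon at unsubstituted carbon path, C9-C8 and C6-C1 are about equally far along.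

Now the path that joins C9 to C1. C9-C1 has covered 24% of the way to its product bond order at the transition state of the substituted carbon at substituted carbon path, and C6-C8 has covered 25% of the way to its product bond order. And here, does either bond run ahead? At the transition state of the substituted carbon at substituted carbon path, C6-C8 and C9-C1 are about equally far along. Where do these saddle points stand on the way from reactants to products? The transition state is early in both paths.

Next you need heights. The level is ωB97M-V/def2-TZVP//B3LYP-D3(BJ)/def2-SVP in the gas phase and the energies are given in electronic energy, unless something else is named; a barrier is counted from the separated molecules. How high is each barrier, then? From the substituted carbon at unsubstituted carbon path to the substituted carbon at substituted carbon path the barrier in electronic energy above the separated molecules at ωB97M-V/def2-TZVP//B3LYP-D3(BJ)/def2-SVP in the gas phase goes down by 1.1 kcal/mol, from 8.8 kcal/mol to 7.7 kcal/mol. What does that mean for the fork? The substituted carbon at substituted carbon path is favoured over the substituted carbon at unsubstituted carbon path, of the paths computed.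

What sets the two transition states apart? Begin with the atoms of `[CH2-:6][N+:3]#[C:9]C`. The two paths are about the same in the charge on C9 and the charge on C6, all at the transition state. Now turn to the two carbons of `[CH2:8]=[CH:1]SC`, each of which meets a different partner on each path. On the path that joins C9 to C8, the optimised structure has C8 with a charge of -0.32 e at the transition state of the substituted carbon at unsubstituted carbon path and C1 with a charge of -0.28 e. On the path that joins C9 to C1, it has C1 with a charge of -0.26 e at the transition state of the substituted carbon at substituted carbon path and C8 with a charge of -0.34 e.

And what about the two products? The reaction energy in electronic energy between the separate, relaxed molecules of the two sides at ωB97M-V/def2-TZVP//B3LYP-D3(BJ)/def2-SVP in the gas phase on the substituted carbon at unsubstituted carbon path, -77.0 kcal/mol, and that on the substituted carbon at substituted carbon path, -77.5 kcal/mol, are about the same. Finally, how do the two barriers compare with the method used for the geometries? The barrier in electronic energy above the separated molecules at B3LYP-D3(BJ)/def2-SVP in the gas phase on the substituted carbon at substituted carbon path, 4.5 kcal/mol, is lower than that on the substituted carbon at unsubstituted carbon path, 5.8 kcal/mol.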